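Which bonds change in the step `C/[C:6](=[CH:3]/[C:2](c1c(F)c(F)c(F)c(F)c1F)=[O:4])[O:7][CH:1]=O>>C[C:6](/[CH:3]=[C:2](/c1c(F)c(F)c(F)c(F)c1F)[O:4][CH:1]=O)=[O:7]`, and what barrier does it have?

As drawn, from left to right, this step is a 1,5-shift of an acyl group between the two oxygens of an enol ester of a 1,3-dicarbonyl compound.

The bond to be made is O4-C1, and the bond to be broken is O7-C1. In the reactant, C1 is the carbon of a formyl group: it bears a hydrogen and a doubly bonded oxygen, which carries no label and stays as it is, and its third bond runs to O7. O7 is the singly bonded oxygen on C6. C6 also bears a methyl group and stands in a double bond to C3. C3 bears a hydrogen and is joined by a single bond to C2. C2 is a ketone carbon: it bears O4 as its doubly bonded oxygen and a pentafluorophenyl group, a benzene ring with fluorine on all five free positions. As drawn, O7 and C2 stand on the same side of the C3-C6 double bond, and the chain O7, C6, C3, C2, O4 links the oxygen that holds the formyl group to the oxygen that receives it.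

In the product, the new bond is O4-C1, and O4-C2 drops to a single bond: C2 is now an enol carbon bearing the formyloxy group and the pentafluorophenyl group. C2-C3 rises to a double bond, and C3-C6 drops to a single bond. C6-O7 rises to a double bond; C6 now bears O7 as a ketone oxygen, with the methyl group and C3 beside it. As drawn, O4 and C6 stand on the same side of the C2-C3 double bond.

Counted from the reactant at its lowest located minimum; in this class one molecule passes through the saddle point; all at B3LYP-D3(BJ)/def2-SVP in the gas phase, the geometries and harmonic frequencies too.

Zero-point energy is what a molecule's vibrations keep at absolute zero; a barrier takes in its change from starting point to saddle point.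

This reaction's barrier: 11.5 kcal/mol in electronic energy, 11.2 kcal/mol with zero-point energy; the correction is -0.3 kcal/mol.

213 reactions counted for the class: a median correction of -0.5 kcal/mol, four in five between -0.9 kcal/mol and -0.3 kcal/mol.

Taking 0.5 kcal/mol off the electronic barrier of each of these reactions gave the one with zero-point energy to within 0.4 kcal/mol in at least four cases in five: the margin to keep.

Here: 11.5 kcal/mol less 0.5 kcal/mol leaves 11.0 kcal/mol, against 11.2 kcal/mol computed: 0.2 kcal/mol apart, inside the margin.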